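`O=[C:4]=[CH:9]F.CC(C)[CH:5]=[O:8]>>CC(C)[C@H:5]1[C@@H:9](F)[C:4](=O)[O:8]1`

`CC(C)[CH:9]=[C:4]=O.CC(C)[CH:5]=[O:8]>>CC(C)[C@@H:9]1[C:4](=O)[O:8][C@@H:5]1C(C)C`

The pair shown is made of two reactions of a single class: from left to right as drawn, a [2+2] cycloaddition of a ketene with a carbonyl compound to a beta-lactone each time.

One group separates the two drawings: C9 bears a fluorine atom in the fluoro member and an isopropyl group in the isopropyl member. On the left-hand side, each member has two molecules. One is a ketene, `O=[C:4]=[CH:9]F` in the fluoro member and `CC(C)[CH:9]=[C:4]=O` in the isopropyl member, with C4 as its central carbon, double-bonded to C9 and to its own oxygen. The other is the aldehyde `CC(C)[CH:5]=[O:8]`, the same partner in each member, with C5 as the carbonyl carbon and O8 as the carbonyl oxygen. On the right-hand side, each member has one molecule, a four-membered lactone. Its ring runs C4, C9, C5, O8. Two bonds are new there: C9-C5 forms and C4-O8 forms. C9-C4 drops to a single bond, and C5-O8 drops to a single bond. The changed group sits directly on C9, an atom whose bonds change, on both sides: on the ketene end of the left-hand side, and on the ring carbon between C4 and C5 of the right-hand side. In the isopropyl member's product, an isopropyl group stands on C9 and another on C5.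

Reaction energies are ranked with their signs, the more negative being the lower, and not ranked at 1.0 kcal/mol or less apart; right-hand side less left-hand side, taken between the separate, relaxed molecules of the two sides: that is either member's reaction energy; the four reaction energies are electronic energies, computed for the gas phase; the structures of reactants and products were optimised once, at B3LYP-D3(BJ)/def2-SVP, and both levels use them.

At B3LYP-D3(BJ)/def2-SVP, -45.3 kcal/mol is computed as the reaction energy of the fluoro member, -31.6 kcal/mol as that of the isopropyl member: the fluoro member is lower in reaction energy by 13.7 kcal/mol.

For the reaction energy at ωB97M-V/def2-TZVP the calculation returns -45.9 kcal/mol for the fluoro member and -32.2 kcal/mol for the isopropyl member; the difference comes to 13.7 kcal/mol, and the lower value belongs to the fluoro member.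

The difference, the isopropyl member's reaction energy less the fluoro member's, is itself a reaction energy: that of a formal exchange, the isopropyl member's reaction run forwards and the fluoro member's run backwards.

Putting ωB97M-V/def2-TZVP in place of B3LYP-D3(BJ)/def2-SVP shifts the fluoro member's reaction energy by -0.6 kcal/mol and the isopropyl member's by -0.6 kcal/mol; the difference is +13.7 kcal/mol both times: unchanged to the tenth.

For 461 pairs from 357 reactions of the class, a reaction energy shifts by 0.8 kcal/mol in the median, a difference by 0.4 kcal/mol (sizes only); eight in ten differences change by 0.9 kcal/mol at most; a lower member is named at B3LYP-D3(BJ)/def2-SVP in 393 pairs; at ωB97M-V/def2-TZVP that member stays lower in 382, gives way in none, and the call is too close in 11; this pair is part of that count.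

If a further pair from the class is to be judged, take the difference as it stands at B3LYP-D3(BJ)/def2-SVP and use that value at ωB97M-V/def2-TZVP: eight pairs out of ten stay within 0.9 kcal/mol; the ranking is kept in 382 of 393 ranked pairs; the 0.4 kcal/mol of a difference compares with 0.8 kcal/mol for a reaction energy on its own: at least double; what is measured is the change of level, not the error of either level.

In this pair the difference is the same to the tenth at both settings, within the rule's 0.9 kcal/mol; and the fluoro member keeps the lower reaction energy from B3LYP-D3(BJ)/def2-SVP to ωB97M-V/def2-TZVP.

How often such an estimate holds was counted on some computed cases of the class; for further cases it may hold less often.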